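I start with the drawing: `CO[CH2:3][C:8]1([Se@@:5](C)=[O:1])CCCCC1>>CO[CH:3]=[C:8]1CCCCC1.C[Se:5][OH:1]`. C8 sits in a six-membered ring and carries Se5. Se5 bears a methyl group and O1. Next door, C3 carries a methoxy group and H3. So Se5 and H3 belong to neighbouring carbons.

As drawn, from left to right, this step is a selenoxide syn elimination.

Now I list the changes. H3-C3 breaks. C8-Se5 breaks. H3-O1 forms. C3-C8 rises to a double bond. Se5-O1 drops to a single bond. Se5 stays on O1 and keeps its methyl group. That settles the bookkeeping, and three questions remain. How long are these bonds at the saddle point? How far has each one come? Where does that point lie between the two ends?

I take the geometry next. The optimised structure has lengths of 1.32 Å for H3-O1 and 1.30 Å for H3-C3 and 2.57 Å for C8-Se5 at the transition state.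

For progress I need a yardstick. By bond order is meant the Wiberg bond order in the IAO basis, by charge the IAO charge, at B3LYP-D3(BJ)/def2-SVP. H3-O1 has made 43% of its change in bond order at the transition state, and H3-C3 has made 44% of its change in bond order. H3-C3 and H3-O1 are about equally far along at the transition state. I turn to the selenium side now. C8-Se5 has made 51% of its change in bond order at the transition state.

How do the bonds at H3 behave over the whole path? Along the path H3-C3 and H3-O1 change together. Does the path pause anywhere? Along the path the bonds change in one stage. And its position? The saddle point is central.

One more thing to check: does Se5 take up electrons as it parts from C8? The calculation has Se5 with a charge of 1.04 e at the reactant end of the path and Se5 with a charge of 0.65 e at the transition state.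

Only now do I ask about energy. The setting, unless another is named: free energy (low modes after Grimme, 1 atm), ωB97X-D/def2-TZVP//B3LYP-D3(BJ)/def2-SVP, the gas phase, with a barrier measured from the reactant at its lowest located minimum. How high is the pass? This step has a barrier that comes to 22.5 kcal/mol in free energy (low modes after Grimme, 1 atm) above the reactant at its lowest located minimum at ωB97X-D/def2-TZVP//B3LYP-D3(BJ)/def2-SVP in the gas phase. Where does it end? The two products come out with a reaction energy that comes to -15.7 kcal/mol in free energy (low modes after Grimme, 1 atm) between the separate, relaxed molecules of the two sides at ωB97X-D/def2-TZVP//B3LYP-D3(BJ)/def2-SVP in the gas phase.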